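Which bonds does this step change, and what margin belongs on a further step of its class? In the lactone `CC[C@:4]1(c2ccc(C(C)=O)cc2)[CH2:3][C:9](=O)[O:6]1`, C4 carries an ethyl group and a phenyl ring with an acetyl group in the para position, its neighbour C3 is a methylene carbon, and C9 is the carbonyl carbon of the lactone. The reaction as drawn is `CC[C@:4]1(c2ccc(C(C)=O)cc2)[CH2:3][C:9](=O)[O:6]1>>CC[C:4](c1ccc(C(C)=O)cc1)=[O:6].O=[C:9]=[CH2:3]`. As drawn, from left to right, this step is a [2+2] cycloreversion of a beta-lactone to a ketene and a carbonyl compound.

The ring of the lactone has four atoms. Within it, C4 is joined to C3 and O6, and C9 is joined to C3 and O6. Two bonds break: the carbon-carbon bond C3-C4 is lost, and the ring bond O6-C9 of the ester group is lost. The two remaining ring bonds lie opposite each other, and each ends up in a separate molecule. C4-O6 rises to a double bond, and this gives the ketone `CC[C:4](=[O:6])c1ccc(C(C)=O)cc1`. In that product, C4 is a carbonyl carbon standing between the ethyl group and the ring, and the acetyl group lies para to it, which puts two ketone groups on one ring. C3-C9 rises to a double bond, and this gives the ketene `[CH2:3]=[C:9]=O`. In the ketene, C9 carries two double bonds, one to C3 and one to its oxygen, and C3 is a terminal methylene carbon. In the lactone, C4 has four different partners and a drawn configuration. In the ketone, C4 has three partners and no stereo mark.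

Reaction energies are differences between the separate, relaxed molecules of the two sides; the comparison is of electronic energies in the gas phase; the geometries come from B3LYP-D3(BJ)/def2-SVP and stay the same at both levels. For this step the calculation gives a reaction energy of 25.9 kcal/mol at M06-2X/def2-TZVP and of 27.9 kcal/mol at ωB97M-V/def2-TZVP: the reaction energy shifts by +2.0 kcal/mol. For this class (167 counted steps), the shift has its median at +1.6 kcal/mol; +1.0 kcal/mol to +2.1 kcal/mol holds eight of ten; this step, one of those counted, lies inside that span. For a further step in this class, add 1.6 kcal/mol to its reaction energy at M06-2X/def2-TZVP to estimate the one at ωB97M-V/def2-TZVP, give or take 0.6 kcal/mol (how far the span above reaches from its median); it is the shift's spread that the margin measures: how near either level comes to the true value is another matter. This step by the rule: 25.9 kcal/mol plus 1.6 kcal/mol comes to 27.5 kcal/mol, against 27.9 kcal/mol at ωB97M-V/def2-TZVP, 0.4 kcal/mol away, inside the margin.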